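`[BH3-:8][NH3+:7].C[C:3](C)=[N:6]c1ccc(C#N)cc1`

Four bonds have to be made or broken, H7-N6, H8-C3, H7-N7 and B8-H8, in the reaction `[BH3-:8][NH3+:7].C[C:3](C)=[N:6]c1ccc(C#N)cc1>>[BH2:8][NH2:7].C[CH:3](C)[NH:6]c1ccc(C#N)cc1`. The step drawn here, read from left to right, is a transfer of two hydrogens from an amine borane to an imine.

What are the two molecules? The amine borane has one boron atom, B8, joined to one nitrogen atom, N7. B8 carries three hydrogens and a formal negative charge; N7 carries three hydrogens and a formal positive charge. H8 is one of the hydrogens on B8, and H7 is one of the hydrogens on N7.

And the imine? Its double bond joins C3 and N6. C3 carries two methyl groups. N6 carries a benzene ring, and that six-membered ring has a cyano group on the carbon opposite the one joined to N6.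

Which atoms take up the hydrogens? H8 passes from boron to carbon: B8-H8 breaks and H8-C3 forms. H7 passes from one nitrogen to the other: H7-N7 breaks and H7-N6 forms. The two hydrogens thus arrive at the two ends of the imine double bond, and C3-N6 drops to a single bond.

What is new in the products? C3 now bears the former H8 as well as its two methyl groups and N6. N6 now bears the former H7 as well as C3 and the ring. In the other product B8 and N7 are still joined, each with two hydrogens, and it is drawn with no formal charge on either atom.

Gas phase, electronic energies, barriers from the separated molecules; the geometries come from B3LYP-D3(BJ)/def2-SVP.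

This step's barrier reads 6.2 kcal/mol at B3LYP-D3(BJ)/def2-SVP and 11.3 kcal/mol at B3LYP-D3(BJ)/def2-TZVP, a move by +5.1 kcal/mol. The 52 steps of its class computed alike show +4.4 kcal/mol in the median for that change, eight of ten between +4.1 kcal/mol and +5.5 kcal/mol: this step lies inside that span. The barrier at B3LYP-D3(BJ)/def2-SVP with the class's median added came within 1.1 kcal/mol of the barrier at B3LYP-D3(BJ)/def2-TZVP in eight of ten or more of these steps: allow for as much on a next step of the class. For this step too the sum came within the allowance: 10.6 kcal/mol, 0.7 kcal/mol from its barrier at B3LYP-D3(BJ)/def2-TZVP; without the median added the miss is 5.1 kcal/mol; this step is itself among the 52 steps counted.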